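Put this step on the board and read it with me: `C[CH:2]=[N+:5]=[N-:1].C[C:7]#[C:3]c1ccccn1>>C[C@@H:2]1[N:5]=[N:1][C:7](C)=[C:3]1c1ccccn1`. The forecaster reasoned that C2 should be the nucleophilic end of the diazo unit. You can see what that carbon carries: a methyl group and a hydrogen, and it is bonded to N5. Now look across at the alkyne, where C3 carries the pyridine ring and C7 carries a methyl group. Which alkyne carbon should receive C2? The forecaster thought that the pyridine ring would withdraw electron density through conjugation. It mistakenly reasoned that C3 should therefore be the more electrophilic carbon, when such withdrawal in fact makes the far carbon, C7, the more electrophilic one. On that mistaken premise it expected C7 to be the weaker electrophile, and it expected N1 to close onto that carbon in second place. From this the forecaster inferred that C2-C3 should be the shorter of the two new bonds at the transition state, and that N1-C7 should stay clearly longer.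

How high should the climb be? The forecaster argued that the pyridine ring should activate the triple bond. It assumed that the methyl group on C2 would make the diazo compound a stronger nucleophile. It guessed a barrier from those two points.

And what should the transition state look like? The forecaster pictured both new bonds still beyond their final lengths and the alkyne only partly bent. It concluded that the transition state should lie before the midpoint of the path and should count as early.

Now open the calculation. The step drawn here, read from left to right, is a 1,3-dipolar cycloaddition of a diazo compound to an alkyne. Partner A is `C[CH:2]=[N+:5]=[N-:1]`, which bears N1, C2 and N5, and partner B is `C[C:7]#[C:3]c1ccccn1`, which bears C3 and C7. Two bonds form, C2-C3 and N1-C7, and the product as drawn carries a ring of five atoms: C2, N5, N1, C7 and C3. The path runs in one stage.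

Start with the geometry of the saddle point. How long are the new bonds there? The optimised structure has C2-C3 measuring 2.27 Å at the transition state; the forecast of 2.22 Å for C2-C3 came out 0.05 Å too short, which counts as a hit. Across the ring, the same structure shows N1-C7 measuring 2.37 Å. The forecast of 2.62 Å for N1-C7 came out 0.25 Å too long. For scale, the finished ring has C2-C3 measuring 1.50 Å at the product end of the path and N1-C7 measuring 1.43 Å.

What about the energy? You need the convention first: barriers are counted from the separated molecules; unless something else is named they are given in electronic energy, in the gas phase, at PBE0-D3(BJ)/def2-TZVP//B3LYP-D3(BJ)/def2-SVP. Take the climb apart into what each partner pays and what the two get back from each other. The 14.4 kcal/mol of electronic energy to distort partner A, the 11.7 kcal/mol of electronic energy to distort partner B and the electronic interaction energy of -17.6 kcal/mol between them add up to the barrier of 8.5 kcal/mol in electronic energy above the separated molecules at B3LYP-D3(BJ)/def2-SVP in the gas phase. The electronic distortion energy of partner B at B3LYP-D3(BJ)/def2-SVP in the gas phase, 11.7 kcal/mol, is smaller than that of partner A, 14.4 kcal/mol. On that same geometry, the energy of the climb comes out as a 10.4 kcal/mol barrier in electronic energy above the separated molecules at PBE0-D3(BJ)/def2-TZVP//B3LYP-D3(BJ)/def2-SVP in the gas phase. The blind forecast of 14.0 kcal/mol for the barrier in electronic energy above the separated molecules at PBE0-D3(BJ)/def2-TZVP//B3LYP-D3(BJ)/def2-SVP in the gas phase came out 3.6 kcal/mol too high. Over the whole step, the calculation reports a reaction energy in electronic energy between the separate, relaxed molecules of the two sides at PBE0-D3(BJ)/def2-TZVP//B3LYP-D3(BJ)/def2-SVP in the gas phase that comes to -63.4 kcal/mol.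

Back to the saddle point, this time for its bonding. The bond orders are of Wiberg's kind, in the IAO basis and the charges are IAO charges, at B3LYP-D3(BJ)/def2-SVP. What do the two new bonds look like there? The calculation shows C2-C3 with a bond order of 0.28 at the transition state and N1-C7 with a bond order of 0.22. And the bonds that were there from the start? You find C2-N5 with a bond order of 1.33, C3-C7 with a bond order of 2.44 and N5-N1 with a bond order of 2.28. How far have the new bonds come? C2-C3 stands at 27% of its change in bond order, and N1-C7 stands at 20% of its change in bond order. The two forming bonds have made 24% of their change in bond order on average. So what kind of transition state do you have in front of you? The blind forecast that the transition state would be early holds: this is an early transition state.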